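In the reactant `C[C:8](O)([C:3]#N)[C:9](N)=[O:5]` the carbon C8 carries four different neighbours: a methyl group, a hydroxy group, the cyano carbon C3 and the amide carbon C9. C9 in turn bears an amino group and the carbonyl oxygen O5. The product `C/[C:8](O)=[C:9](/N)[O:5][C:3]#N` has the cyano group on O5, and the hydroxy and amino groups now stand on the two ends of an alkene. Two bonds are exchanged as drawn. C8-C3 breaks. C3-O5 forms. Alongside, C8-C9 rises to a double bond, and C9-O5 drops to a single bond. The atoms C8, C9, O5 and C3 are the ones that take part, so the cyano carbon has to pass from one end of a three-atom unit to the other.

From the structures alone, the forecaster reasoned that the cyano group could leave as a cyanide-like fragment. It reasoned that the hydroxy group on C8 would support positive charge there by lone-pair donation. The forecaster therefore expected C8-C3 to stretch first, and it expected C3 to swing toward O5 only afterwards. Such a sequence should, in the forecaster's view, give a path with a breaking phase and a forming phase. The forecaster argued that the small ring of reacting atoms and a linear migrating carbon would make the crossing costly. It also expected a product lying above the reactant, and it concluded that the transition state should be late.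

Two conventions are needed to follow the path. On the energies, barriers are counted from the minimum at the reactant end of the path; unless something else is named they are given in electronic energy, in the gas phase, at B3LYP-D3(BJ)/def2-SVP. On the bonding, the bond orders are of Wiberg's kind, in the IAO basis and the charges are IAO charges. The place to look is the cyano carbon C3 and its distances to C8 and to O5. In the opening part of the stretch, at 26% of the stretch of the path in which the bonds change the electronic energy at B3LYP-D3(BJ)/def2-SVP in the gas phase is 50.9 kcal/mol above the minimum at the reactant end of the path, with C3-O5 at 1.90 Å (bond order 0.18), C8-C3 at 1.70 Å (0.85). The next thing to ask is where the summit stands: the transition state lies at 63% of the stretch of the path in which the bonds change. At that summit the reacting atoms form a ring of four atoms. Regarding its position, the blind forecast that the transition state would be late holds: judged by how far the bond changes have come, the transition state is late.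

How do the two exchanged bonds share the path? For the new bond, C3-O5 reaches half of its change at 54% of the stretch of the path in which the bonds change. For the old one, C8-C3 reaches half of its change at 59% of that stretch. Now the sequence. The blind forecast that C8-C3 would change before C3-O5 along the path stays open: the calculation does not settle it. The forecast that the path would run in two stages does not hold: the path has a single stage.

Beyond the summit the same two distances are worth a further look, close to the product end of the stretch, where at 99% of the stretch of the path in which the bonds change the electronic energy at B3LYP-D3(BJ)/def2-SVP in the gas phase is 66.4 kcal/mol above the minimum at the reactant end of the path, with C3-O5 at 1.32 Å (bond order 1.10), C8-C3 at 2.34 Å (0.06).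

What remains is the height of the summit itself. The path's own level yields a barrier in electronic energy above the minimum at the reactant end of the path at B3LYP-D3(BJ)/def2-SVP in the gas phase that comes to 83.2 kcal/mol. A single-point energy on the same geometries leads to a barrier in electronic energy above the minimum at the reactant end of the path at ωB97M-V/def2-TZVP//B3LYP-D3(BJ)/def2-SVP in the gas phase that comes to 84.9 kcal/mol. As to the height, the blind forecast of 41.0 kcal/mol for the barrier in electronic energy above the minimum at the reactant end of the path at B3LYP-D3(BJ)/def2-SVP in the gas phase lies 42.2 kcal/mol under the calculated value.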